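In `CO[C:5](C)=[C:1]=O.FC[CH:3]=[O:6]>>CO[C@@:5]1(C)[C:1](=O)[O:6][C@@H:3]1CF`, two bonds have to be made, C5-C3 and C1-O6, while C5-C1 drops to a single bond and C3-O6 drops to a single bond. The step drawn here, read from left to right, is a [2+2] cycloaddition of a ketene with a carbonyl compound to a beta-lactone. The left side holds two molecules. One is a ketene, in which C1 is the central carbon of a cumulated chain of two double bonds and C5 is its substituted end, carrying a methoxy group and a methyl group. The other is fluoroacetaldehyde, whose carbonyl group consists of C3 and O6; C3 bears a fluoromethyl group. The right side holds one molecule, and its skeleton is a four-membered ring. No atom on either side carries a formal charge, and all ten non-hydrogen atoms of the two molecules stand in the one product. The new bond C5-C3 joins the substituted end of the ketene to the carbonyl carbon of the aldehyde, and the new bond C1-O6 joins the central ketene carbon to the aldehyde oxygen. O6 is now the ring oxygen of an ester linkage, and C1 is the carbonyl carbon of that lactone. C5 and C3 are both stereocentres in the product, each drawn with a defined configuration. Everything here is at B3LYP-D3(BJ)/def2-SVP in the gas phase, the geometries and harmonic frequencies too; a reaction energy here is the product side's energy less the reactant side's, taken between the separate, relaxed molecules of the two sides; throughout this class two molecules become one. A correction of +5.2 kcal/mol leads from this step's reaction energy of -43.6 kcal/mol in electronic energy to -38.4 kcal/mol with zero-point energy. Zero-point energy is what vibrations hold even at absolute zero; one molecule made from two has more vibrations than the two had together. Taking every class together, over 22,029 computed steps in which two molecules become one, none larger than 28 non-hydrogen atoms, the middle one of the corrections is +4.5 kcal/mol; four in five stay between +3.4 kcal/mol and +5.6 kcal/mol; for a step whose class is not counted, that gives: electronic reaction energy plus 4.5 kcal/mol, margin 1.1 kcal/mol. That count is mostly of cycloadditions, though, and a whole class of any kind can lie outside its margin. Within the class, over 383 counted steps, the correction has its median at +4.8 kcal/mol; +4.2 kcal/mol to +5.2 kcal/mol holds four of five; this step's own correction lies at the upper end of that range. On a further step of the class the estimate of the reaction energy with zero-point energy is its electronic reaction energy plus 4.8 kcal/mol, give or take 0.6 kcal/mol, as far as that range reaches from the median; what the margin covers is the correction's spread, not the error of a reaction energy. On this step the coarser rule gives -39.1 kcal/mol against -38.4 kcal/mol computed: 0.7 kcal/mol apart, inside the coarser rule's margin of 1.1 kcal/mol. The class's rule on this step: -43.6 kcal/mol plus 4.8 kcal/mol gives -38.8 kcal/mol, 0.4 kcal/mol from the computed -38.4 kcal/mol, inside the class's margin of 0.6 kcal/mol; the nearer estimate is the class's.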